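What can be read off before any energy is named? The step as drawn is `Cl[C:1]1=[CH:9][CH:4]=[CH:6]CC1.CC[C:8]#[C:7]C(=O)OC>>CC[C:8]1=[C:7](C(=O)OC)[C@@:1]2(Cl)CC[C@@H:6]1[CH:4]=[CH:9]2`. In the six-membered ring on the left, C1 carries the chlorine and is double-bonded to C9. C9 is joined by a single bond to C4, and C4 is double-bonded to C6. C6 and C9 each carry one hydrogen, and two methylene groups link C6 back to C1. In the alkyne, C7 bears the methyl ester group and C8 bears the ethyl group. The drawing pairs C1 with C7 and C6 with C8, so the chlorine-bearing carbon meets the ester-bearing carbon. Two bonds form, C1-C7 and C6-C8. C9-C4 rises to a double bond, while C1-C9 and C4-C6 each drop to a single bond. The triple bond C7-C8 is drawn double in the product. At the transition state the reacting atoms form a ring of six atoms.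

The step drawn here, read from left to right, is a Diels-Alder reaction with an alkyne as the dienophile. Turning an acyl group about its bond to the alkyne carbon can give more than one saddle point, and only one of them is given here, so its barrier is not shown to be the lowest; in a check of twelve reactions of ester and ketone alkynes (b3lyp-d3bj with def2-svp, three starts each, one group turned) two or three were found, the next about as high as the lowest on ten.

What has to be known now? How high is the saddle point? Counted from what? Does the figure stay when the level or the medium changes? And where does the path end?

To count at all, one convention has to be fixed: what follows is electronic energy at ωB97M-V/def2-TZVP on geometries from B3LYP-D3(BJ)/def2-SVP in the gas phase, with each barrier counted from the separated molecules, wherever nothing else is named. For this saddle point the calculation gives a barrier of 19.6 kcal/mol at ωB97M-V/def2-TZVP//B3LYP-D3(BJ)/def2-SVP in the gas phase, in electronic energy, above the separated molecules.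

But is the separated pair the only place to count from? The minimum at the reactant end of the path is the complex of the two partners, a starting point of its own. From that minimum the same saddle point has a barrier of 26.3 kcal/mol at ωB97M-V/def2-TZVP//B3LYP-D3(BJ)/def2-SVP in the gas phase, in electronic energy, above the complex of the two partners. How far apart do the two zeros lie? Counted from the complex of the two partners the barrier in electronic energy at B3LYP-D3(BJ)/def2-SVP in the gas phase is 9.7 kcal/mol higher than counted from the separated molecules. The depth of the complex is no sharp number here: in a double-zeta basis close partners borrow each other's basis functions, and that lowers both the complex and the transition state by a few kcal/mol against the separated molecules.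

A sceptic asks next whether the figure stays when only the method of counting the energy changes. Level after level on the same structures (the saddle point and the minima on both sides, from B3LYP-D3(BJ)/def2-SVP), the barrier in electronic energy above the separated molecules in the gas phase reads 12.3 kcal/mol at B3LYP-D3(BJ)/def2-SVP, 17.5 kcal/mol at M06-2X/6-311+G(d,p), 19.8 kcal/mol at M06-2X/def2-TZVP and 19.6 kcal/mol at ωB97M-V/def2-TZVP. What is the shift against the level that made the geometries? Set against B3LYP-D3(BJ)/def2-SVP, M06-2X/6-311+G(d,p)//B3LYP-D3(BJ)/def2-SVP raises the barrier, counted from the separated molecules, by 5.2 kcal/mol; both barriers are in electronic energy in the gas phase. Beside it stands a second entry: set against B3LYP-D3(BJ)/def2-SVP, M06-2X/def2-TZVP//B3LYP-D3(BJ)/def2-SVP raises the barrier, counted from the separated molecules, by 7.5 kcal/mol; both barriers are in electronic energy in the gas phase.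

What happens to the count when the molecules are placed in a continuum? For one solvent, at B3LYP-D3(BJ)/def2-SVP, in electronic energy, a conductor-like polarizable continuum model of acetonitrile in place of the gas phase moves the barrier, counted from the separated molecules, by 0.6 kcal/mol: the two values count as about the same. With the other model of that solvent, at B3LYP-D3(BJ)/def2-SVP, in electronic energy, the SMD (solvation model based on density) continuum model of acetonitrile in place of the gas phase raises the barrier, counted from the separated molecules, by 1.9 kcal/mol. Turning to the second solvent, at B3LYP-D3(BJ)/def2-SVP, in electronic energy, a conductor-like polarizable continuum model of toluene in place of the gas phase moves the barrier, counted from the separated molecules, by 0.5 kcal/mol: the two values count as about the same. With its other model, at B3LYP-D3(BJ)/def2-SVP, in electronic energy, the SMD (solvation model based on density) continuum model of toluene in place of the gas phase raises the barrier, counted from the separated molecules, by 2.2 kcal/mol.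

Where does the step lead, once past the saddle point? The reaction has a reaction energy of -42.2 kcal/mol at ωB97M-V/def2-TZVP//B3LYP-D3(BJ)/def2-SVP in the gas phase, in electronic energy, between the minima at the two ends of the path. The path shows a reaction energy of -38.4 kcal/mol at B3LYP-D3(BJ)/def2-SVP in the gas phase, in electronic energy, between the minima at the two ends of the path.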